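The forecaster could see the drawn structures, the list of bonds that change and the setting of the calculation; it could see no length, no bond order and no energy. The reactants are `C[O:3][CH3:5]` and `[H]/[N:8]=[C:2](/C)OC`, and the product is the single molecule `CO[C:2](C)([NH:8][CH3:5])[O:3]C`. Read off these drawings, N8-C5 forms, C2-O3 forms and C5-O3 breaks. C2-N8 drops to a single bond. The reacting atoms C2, O3, C5 and N8 make a ring of four atoms at the transition state.

The forecaster reasoned that the transfer of the methyl group from oxygen to nitrogen would be the demanding part. It reasoned that a methyl group handed over inside a four-membered ring could not take up the linear arrangement that such a transfer should want. The forecaster argued that neither partner carries a charge, so that no electrostatic help could be expected, and it judged the ether oxygen to be an indifferent nucleophile. The methoxy group on the imidate carbon was thought to offer some stabilisation, which the forecaster expected to soften the barrier without removing it. For the geometry, the forecaster pictured the oxygen approaching a carbon that would only be beginning to pyramidalise, so that the new carbon-oxygen contact should be partly made. The migrating methyl carbon was expected to sit between the two heteroatoms, bound to both at once. The forecaster assumed that the reaction energy would lean strongly to neither side, and it concluded that the transition state should be central.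

The saddle point and the energies are the RGD1 data set's: electronic energies at B3LYP-D3/TZVP in the gas phase, each side as the set optimised it, each molecule on its own. The set assigned the saddle point to this reaction with a trained classifier and reports no path followed from it at a DFT level. Bond orders (Wiberg, IAO basis) and IAO charges are ours, at B3LYP-D3(BJ)/def2-SVP on the set's geometries.

The geometry of the four-membered ring comes first. For the methyl carbon and the nitrogen, the optimised saddle point has an N8-C5 distance of 2.14 Å at the transition state. The forecast of 2.10 Å for N8-C5 is 0.04 Å shorter than the calculated value and counts as a hit. The contact between the ether oxygen and the imidate carbon appears with a C2-O3 distance of 2.15 Å. On this second contact, the forecast of 1.90 Å for C2-O3 is 0.25 Å shorter than the calculated value. The bond that breaks can be set beside it: C2-O3 at the transition state, 2.15 Å, and C5-O3, 2.13 Å, are about the same.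

Bond orders describe the same picture in another currency. The calculation finds that the bond order of N8-C5 at the transition state, 0.42, is larger than that of C2-O3, 0.21, and the bond between carbon and nitrogen of the imidate shows a bond order of 1.51 for C2-N8 at the transition state. Expressed as shares of each bond's change, N8-C5 has made 41% of its change in bond order, C2-O3 has made 23% of its change in bond order, and C5-O3 has made 55% of its change in bond order. Over the set, the three forming and breaking bonds have made 40% of their change in bond order on average. As to where the saddle point stands between the two sides, the blind forecast that the transition state would be central does not hold: this is an early transition state.

The energies remain. The addition comes out with a -9.5 kcal/mol reaction energy. For the back reaction there is a reverse barrier above the product that comes to 88.0 kcal/mol. In the forward direction the computed result is a barrier of 78.5 kcal/mol above the separate reactants. The blind forecast of 50.0 kcal/mol for the barrier lies 28.5 kcal/mol under the calculated value.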